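Shown `[H]/N=[CH:1]\[CH2:3][CH2:9][NH:7]N` and told that it falls apart into `[CH2:3]=[CH2:9]` and `[H]/N=[CH:1]\[NH:7]N`, the forecaster thought at once of a four-centre exchange. The drawn structures say what has to happen. C1 is the imine carbon, C3 and C9 are the two methylene carbons of the tether, and N7 is the hydrazine nitrogen at its other end. C3-C1 breaks, C9-N7 breaks, and N7-C1 forms. The two methylene carbons leave as ethylene, and N7 ends up on C1. No hydrogen moves in the step.

The forecaster reasoned that a closed exchange of this kind, with no hydrogen passed along to ease it, should be an awkward thermal process. It expected the barrier to stand above that of an ordinary pericyclic reaction. The forecaster thought that some things would trim the cost. In the forecaster's view the imine would make C1 open to attack by nitrogen, and the new lone pair could spread into the double bond next to it. The terminal amino group was thought to help N7 in its attack on C1. Ethylene should be a good fragment to expel. The forecaster judged that these helps would take off only part of the cost. For the geometry, the forecaster pictured both N7-C1 and C3-C1 as partly made and partly broken. It reasoned that bond making and bond breaking would be about equally advanced, and that the transition state should therefore lie in the middle of the path.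

Now to the optimised saddle point, where the reacting atoms C1, C3, C9 and N7 make a ring of four atoms. It carries a single imaginary frequency of 592i cm-1. The new bond comes up for inspection with N7-C1 measuring 1.54 Å at the transition state, against N7-C1 measuring 1.38 Å at the product end of the path. The blind forecast of 2.00 Å for N7-C1 at the transition state was 0.46 Å too long. The tether's link to the imine carbon starts with C3-C1 measuring 1.51 Å at the reactant end of the path, and the saddle point has C3-C1 measuring 2.27 Å at the transition state. On this distance, the forecast of 2.10 Å for C3-C1 was 0.17 Å too short. The third bond, from the tether to nitrogen, starts with C9-N7 measuring 1.45 Å at the reactant end of the path, and the saddle point has C9-N7 measuring 1.71 Å at the transition state.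

How far has each bond come? A word on the measure: the bond orders are of Wiberg's kind, in the IAO basis and the charges are IAO charges, at B3LYP-D3(BJ)/def2-SVP. By that count, N7-C1 has covered 71% of the way to its product bond order at the transition state, and C3-C1 has covered 69% of the way to its product bond order. For the bond from the tether to nitrogen, C9-N7 has covered 37% of the way to its product bond order. The ethylene unit in the making shows a C9-C3 bond order of 1.25. Over the whole set, on average the three forming and breaking bonds stand at 59% of their change in bond order. As to where the saddle point lies, the blind forecast that the transition state would be central holds: this is a central transition state.

That leaves the height of the climb. For the energies, what follows is electronic energy at ωB97M-V/def2-TZVP on geometries from B3LYP-D3(BJ)/def2-SVP in the gas phase wherever nothing else is named, with each barrier counted from the minimum at the reactant end of the path. In the calculation, on the geometries optimised at B3LYP-D3(BJ)/def2-SVP, the saddle point's and those of the minima on both sides, the barrier in electronic energy above the minimum at the reactant end of the path in the gas phase comes to 70.5 kcal/mol at B3LYP-D3(BJ)/def2-SVP, 72.4 kcal/mol at M06-2X/def2-TZVP and 73.3 kcal/mol at ωB97M-V/def2-TZVP. The blind forecast of 62.0 kcal/mol for the barrier in electronic energy above the minimum at the reactant end of the path at ωB97M-V/def2-TZVP//B3LYP-D3(BJ)/def2-SVP in the gas phase was 11.3 kcal/mol too low.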